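I begin with the drawing: `Cl[c:3]1o[cH:9][cH:7][cH:4]1.FC(F)[CH:6]=[O:1]>>FC(F)[C@@H:6]1[C@H:9]2O[C@:3](Cl)([CH:4]=[CH:7]2)[O:1]1`. Chlorine sits on C3, in a ring of five atoms. The ring oxygen stands between C3 and C9. C9 carries a hydrogen, and so do C7 and C4. The difluoromethyl group sits on C6, the carbonyl carbon of the second molecule, and O1 is its oxygen.

Two bonds form: C9-C6 and C3-O1. C6-O1 drops to a single bond. C9-C7 drops to a single bond. C4-C3 drops to a single bond. C7-C4 rises to a double bond. Chlorine stays on C3.

The step drawn here, read from left to right, is a hetero-Diels-Alder reaction of a diene with a heterodienophile.

At the saddle point the reacting atoms form a ring of six atoms, and the shape is endo. The saddle point and the minima on both sides were optimised at B3LYP-D3(BJ)/def2-SVP. Every other level is a single point on those structures. So I have three questions. How high is the barrier where the structures were made? What does each other level give? How far does each one stand from that first number?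

Unless something else is named, barriers are counted from the separated molecules and given in electronic energy, in the gas phase, at B3LYP-D3(BJ)/def2-SVP.

I start where the structures were made. The calculation arrives at a barrier of 14.5 kcal/mol in electronic energy above the separated molecules at B3LYP-D3(BJ)/def2-SVP in the gas phase. Now I take the levels by name, one functional after another, one basis set after another. The first single point gives a barrier of 21.1 kcal/mol in electronic energy above the separated molecules at B3LYP/def2-SVP//B3LYP-D3(BJ)/def2-SVP in the gas phase. The next one comes to a barrier of 18.5 kcal/mol in electronic energy above the separated molecules at B3LYP-D3(BJ)/def2-TZVP//B3LYP-D3(BJ)/def2-SVP in the gas phase. I write down a barrier of 10.9 kcal/mol in electronic energy above the separated molecules at PBE0-D3(BJ)/def2-SVP//B3LYP-D3(BJ)/def2-SVP in the gas phase for the third. The final single point returns a barrier of 19.9 kcal/mol in electronic energy above the separated molecules at ωB97X-D/def2-TZVP//B3LYP-D3(BJ)/def2-SVP in the gas phase.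

Now the reaction energies. Where do the two ends of the step lie against each other? I begin with a reaction energy that comes to -2.0 kcal/mol in electronic energy between the separate, relaxed molecules of the two sides at B3LYP-D3(BJ)/def2-SVP in the gas phase. Next I note a reaction energy that comes to 4.5 kcal/mol in electronic energy between the separate, relaxed molecules of the two sides at B3LYP/def2-SVP//B3LYP-D3(BJ)/def2-SVP in the gas phase. Then comes a reaction energy that comes to 3.2 kcal/mol in electronic energy between the separate, relaxed molecules of the two sides at B3LYP-D3(BJ)/def2-TZVP//B3LYP-D3(BJ)/def2-SVP in the gas phase. After that I have a reaction energy that comes to -9.9 kcal/mol in electronic energy between the separate, relaxed molecules of the two sides at PBE0-D3(BJ)/def2-SVP//B3LYP-D3(BJ)/def2-SVP in the gas phase. I close this list with a reaction energy that comes to -1.4 kcal/mol in electronic energy between the separate, relaxed molecules of the two sides at ωB97X-D/def2-TZVP//B3LYP-D3(BJ)/def2-SVP in the gas phase.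

Back to the barrier. I want each gap on its own, in the same order of names.

Set against B3LYP-D3(BJ)/def2-SVP, B3LYP/def2-SVP//B3LYP-D3(BJ)/def2-SVP raises the barrier, counted from the separated molecules, by 6.6 kcal/mol; both barriers are in electronic energy in the gas phase. I commit that to memory and take the next name. Set against B3LYP-D3(BJ)/def2-SVP, B3LYP-D3(BJ)/def2-TZVP//B3LYP-D3(BJ)/def2-SVP raises the barrier, counted from the separated molecules, by 4.0 kcal/mol; both barriers are in electronic energy in the gas phase. Now the third name. Set against B3LYP-D3(BJ)/def2-SVP, PBE0-D3(BJ)/def2-SVP//B3LYP-D3(BJ)/def2-SVP lowers the barrier, counted from the separated molecules, by 3.6 kcal/mol; both barriers are in electronic energy in the gas phase. One name remains. Set against B3LYP-D3(BJ)/def2-SVP, ωB97X-D/def2-TZVP//B3LYP-D3(BJ)/def2-SVP raises the barrier, counted from the separated molecules, by 5.4 kcal/mol; both barriers are in electronic energy in the gas phase.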